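In `N#C[C:2]1=[CH:4][CH:8]=[CH:3]C1.c1coc([CH:6]=[S:5])n1>>N#C[C@@:2]12C[C@@H:3]([CH:8]=[CH:4]1)[C@H:6](c1ncco1)[S:5]2` I have two bonds to make, C3-C6 and C2-S5. No bond breaks outright in the drawing. I read the partners next. The diene `N#C[C:2]1=[CH:4][CH:8]=[CH:3]C1` is a five-membered carbon ring with the cyano group on C2. Its drawn double bonds are C4-C2 and C3-C8, linked through C8-C4, and a methylene closes the ring. C2 and C3 are the two ends of the diene. The thiocarbonyl compound `[S:5]=[CH:6]c1ncco1` has C6 double-bonded to S5, and C6 carries the ring with oxygen and nitrogen. Now the bookkeeping. C6-S5 drops to a single bond. C4-C2 drops to a single bond. C3-C8 drops to a single bond. C8-C4 rises to a double bond. The step drawn here, read from left to right, is a hetero-Diels-Alder reaction of a diene with a thiocarbonyl compound.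

I fix the structures next. The saddle point and the minima on both sides were optimised at B3LYP-D3(BJ)/def2-SVP in the gas phase. At the saddle point the reacting atoms form a ring of six atoms, and the shape is exo. Every other level I use is a single point on those structures. Three questions stay open. How high is the barrier at the level of the geometry? What does the reaction energy read there? What do the other two levels give for each?

I set the convention now: unless something else is named, an energy here is an electronic energy at B3LYP-D3(BJ)/def2-SVP in the gas phase and a barrier is counted from the separated molecules. My starting value for the step is a barrier of 3.2 kcal/mol at B3LYP-D3(BJ)/def2-SVP in the gas phase, in electronic energy, above the separated molecules. Across the whole step I get a reaction energy of -21.2 kcal/mol at B3LYP-D3(BJ)/def2-SVP in the gas phase, in electronic energy, between the separate, relaxed molecules of the two sides.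

I move on to the second level. The saddle point now stands at a barrier of 7.4 kcal/mol at M06-2X/def2-TZVP//B3LYP-D3(BJ)/def2-SVP in the gas phase, in electronic energy, above the separated molecules. The two ends of the step are separated by a reaction energy of -23.9 kcal/mol at M06-2X/def2-TZVP//B3LYP-D3(BJ)/def2-SVP in the gas phase, in electronic energy, between the separate, relaxed molecules of the two sides. How large is the shift from the level of the geometry? In electronic energy in the gas phase, the change from B3LYP-D3(BJ)/def2-SVP to M06-2X/def2-TZVP//B3LYP-D3(BJ)/def2-SVP raises the barrier, counted from the separated molecules, by 4.2 kcal/mol.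

I take the third level last. Here the step carries a barrier of 9.1 kcal/mol at ωB97X-D/6-311+G(d,p)//B3LYP-D3(BJ)/def2-SVP in the gas phase, in electronic energy, above the separated molecules. For the whole step I write down a reaction energy of -24.7 kcal/mol at ωB97X-D/6-311+G(d,p)//B3LYP-D3(BJ)/def2-SVP in the gas phase, in electronic energy, between the separate, relaxed molecules of the two sides. I ask the same question of this level: what is its shift? In electronic energy in the gas phase, the change from B3LYP-D3(BJ)/def2-SVP to ωB97X-D/6-311+G(d,p)//B3LYP-D3(BJ)/def2-SVP raises the barrier, counted from the separated molecules, by 5.9 kcal/mol.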